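`C[C:1](=[O:6])[N:8](O)[C:5](N)=O`

Three groups sit on N8 in the reaction as drawn, `C[C:1](=[O:6])[N:8](O)[C:5](N)=O>>C/[C:1]([O:6][C:5](N)=O)=[N:8]\O`: an acetyl group joined through C1, a carbamoyl group joined through C5, and a hydroxyl group.

A carbon-oxygen bond forms, a carbon-nitrogen bond breaks, a carbon-nitrogen single bond becomes a double bond and a carbon-oxygen double bond becomes a single bond: this pattern the step shares with the other members of its class, steps that start from one molecule, all from two public data sets, all recomputed at one level. The class takes in which changing bonds share an atom and leaves out all else in a structure; in size the members go up to 10 non-hydrogen atoms.

What is the starting molecule? It is a urea with the acetyl group and the hydroxyl group on one nitrogen, N8. That nitrogen stands between two carbonyl carbons. C1 bears a methyl group and its double bond to O6. C5 bears an amino group and a double-bonded oxygen of its own, an atom with no label.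

Which atoms take part? They are C1, O6, N8 and C5. In the reactant, O6 and C5 stand three bonds apart, by way of C1 and N8.

Which bonds change between them? C5-N8 breaks, and C5-O6 forms as the new bond. C1-O6 drops to a single bond, and C1-N8 rises to a double bond. At the saddle point the reacting atoms form a ring of four atoms.

What is new in the product `C/[C:1](=[N:8]\O)[O:6][C:5](N)=O`? O6 now bridges C1 and C5 by two single bonds, and the carbamoyl group stands on O6. C1 bears the methyl group, O6 and the double bond to N8, and N8 bears the hydroxyl group and that double bond.

The two barriers are taken from the minimum at the reactant end of the path; one level serves throughout, B3LYP-D3(BJ)/def2-SVP, for geometries and harmonic frequencies too; free energies are for an ideal gas at 1 atm, 298.15 K; in this class one molecule passes through the saddle point. Three terms lead from the electronic barrier to the free energy of activation: zero-point energy, thermal enthalpy, and minus the temperature times the entropy, each as a change.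

The electronic barrier of this step, 52.5 kcal/mol, becomes 50.4 kcal/mol in free energy: the correction amounts to -2.1 kcal/mol. -0.6 kcal/mol is the entropy term by itself: translation and nearly all rotation of the single molecule carry through to the saddle point unchanged.

In the 111 steps counted for this class the median correction is -2.3 kcal/mol, four in five from -3.1 kcal/mol to -1.1 kcal/mol; this step's correction lies inside that range. With 2.3 kcal/mol taken off, the electronic barrier met the barrier in free energy within 1.2 kcal/mol in at least four of five counted steps; the same serves for a further step of the class. For this step the median correction gives 50.2 kcal/mol, the computed barrier 50.4 kcal/mol: a gap of 0.2 kcal/mol, inside the margin.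

How often such an estimate holds was counted on some computed cases of the class; for further cases it may hold less often.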